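Each reactant in `C[C:5]#[N+:1][O-:9].CN(C)[C:7]#[N:4]>>CN(C)[c:7]1[o:9][n:1][c:5](C)[n:4]1` carries one substituent at its reacting carbon: a methyl group on C5 and a dimethylamino group on C7. The step drawn here, read from left to right, is a 1,3-dipolar cycloaddition of a nitrile oxide to a nitrile.

The nitrile oxide, acetonitrile oxide, has its reacting atoms in the chain C5, N1, O9. C5 is triple-bonded to N1, which bears a formal positive charge, and O9 is singly bonded to N1 and bears a formal negative charge. O9 is a terminal atom, and the methyl group is the one other neighbour of C5. The nitrile, dimethylcyanamide, is drawn with no formal charges. Its cyano group consists of C7 triple-bonded to N4, with N4 as the terminal atom, and the amino nitrogen on C7 holds two methyl groups.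

Two bonds form between the reactants. C5-N4 joins the nitrile oxide carbon to the cyano nitrogen, and O9-C7 joins the nitrile oxide oxygen to the cyano carbon. C5-N1 and N4-C7, each drawn as a triple bond in its reactant, are double bonds in a Kekulé form of the drawn product. N1 and O9 stay joined to each other.

What is new in the product is a neutral five-membered ring made of C7, O9, N1, C5 and N4. C5 now bears N4 beside N1 and its methyl group, and C7 now bears O9 and N4 beside its dimethylamino group.

On geometries from B3LYP-D3(BJ)/def2-SVP throughout: electronic energies in the gas phase, with barriers from the separated molecules. From B3LYP-D3(BJ)/def2-SVP to ωB97M-V/def2-TZVP this step's barrier goes from 9.8 kcal/mol to 12.1 kcal/mol: by +2.3 kcal/mol. Among the 63 steps of its class computed alike the median move is +3.8 kcal/mol; between +3.1 kcal/mol and +4.5 kcal/mol lie eight of ten: this step lies under the lower end of that span. Add the class's median to a barrier at B3LYP-D3(BJ)/def2-SVP: in eight of ten or more of these steps the sum lay within 0.7 kcal/mol of the barrier at ωB97M-V/def2-TZVP; on a next step of the class allow for as much. For this step the sum is 13.6 kcal/mol and the barrier at ωB97M-V/def2-TZVP 12.1 kcal/mol: 1.5 kcal/mol apart, outside the allowance; without the median added the miss is 2.3 kcal/mol; this step is itself among the 63 steps counted.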